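This case begins with what a forecaster could see: the structures and the bonds that change. It could see no number of the calculation, and so its reasoning has to stand on the drawing alone.

The step as drawn is `O=C(NO)c1ccc(-n2cnc3c2cnc[n:5]3)cc1.C[CH2:7][Br:8]>>C[CH2:7][n+:5]1cncc2c1ncn2-c1ccc(C(=O)NO)cc1.[Br-:8]`.

The change drawn is a substitution of halide by a pyridine-type nitrogen.

The substrate is a fused heteroarene of a six-membered and a five-membered ring, joined through a ring nitrogen to a benzene ring that carries the hydroxamic acid group. Bromoethane offers C7, the methylene carbon that bears Br8. N5-C7 forms and C7-Br8 breaks. In the drawn product N5 bears a formal positive charge, and Br8 stands apart as bromide. Two neutral reactants give a cation and an anion.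

The forecaster reasoned that the cost of separating these charges would have to be met almost entirely by the attraction within the pair. It judged that the second ring nitrogen would make the ring of N5 electron-poor, and that N5 should be a weaker nucleophile than pyridine. The methyl group on C7 was expected to raise the barrier compared with a methyl halide. The forecaster thought that the large cation might give some of this back by stabilising the departing bromide. It expected the transition state to come late with respect to departure of the leaving group, with C7-Br8 stretched beyond its normal length. The forecaster also expected strong bonding in the new N5-C7 bond to offset the separation.

The energy comes next. Gas-phase free energy (Grimme's treatment of low modes, at 298 K and 1 atm) is meant, counted from the two partners' complex, unless noted. Behind both energies and geometries stands OrbMol v2, a neural network potential. In the calculation this step carries a 36.4 kcal/mol barrier. The blind forecast of 31.0 kcal/mol for the barrier turned out 5.4 kcal/mol too low. The barrier rests on a single starting conformer.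

The geometry of the saddle point is the remaining question. As for the bonds, GFN2-xTB provided both the charges and the Wiberg bond orders. The computed structure shows N5-C7-Br8 at 162° in the transition state.

The new bond is N5-C7. The computed product has an N5-C7 separation of 1.49 Å at the product end of the path. The saddle point has a bond order of 0.45 for N5-C7 in the transition state and N5-C7 at 1.91 Å at the saddle. The guess of 1.97 Å for N5-C7 turned out 0.06 Å too long.

The next bond to ask about is C7-Br8. The computed reactant has C7-Br8 at 1.96 Å at the start of the path. The saddle point has a bond order of 0.38 for C7-Br8 at the saddle and C7-Br8 at 2.61 Å in the transition structure. The forecast of 2.60 Å for C7-Br8 came out 0.01 Å too short. The potential approximates ωB97M-V with def2-TZVPD.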